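Two bonds change in `[C@H]12CCCC[N:6]1[C@@H](c1ccc(cc1)Sc1ccncc1)CC2.[CH3:2][Br:7]>>c1cc(Sc2ccc([C@H]3CC[C@H]4CCCC[N@+:6]43[CH3:2])cc2)ccn1.[Br-:7]`: N6-C2 forms and C2-Br7 breaks. What happens here is a substitution of halide by a tertiary amine. In the reactants N6 carries three carbon neighbours and no formal charge, and C2 is a methyl carbon bonded to Br7. In the products N6 carries four carbon neighbours and a formal positive charge, and Br7 stands alone as bromide. The sulfide link and the two six-membered rings it joins are drawn the same on both sides.

One saddle point lies between these two sides, and a sceptic asks what a quoted barrier for it refers to. Which kind of energy is meant? From where is it counted? How far do the answers move the number? A figure means nothing until these are settled.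

Gas-phase electronic energy is meant, measured from the isolated molecules, where nothing else is named. Energies and geometries were obtained with OrbMol v2, a neural network potential. The calculation gives the step a barrier of 20.8 kcal/mol, in electronic energy, above the separate molecules. A single initial conformer underlies the barrier.

What becomes of that figure once vibrations and the standard state enter? The treatment of low modes after Grimme gives each vibration an entropy between that of a harmonic oscillator and that of a free rotor, closer to the rotor the softer the vibration, while zero-point energy and enthalpy stay harmonic. Free energy (1 atm, 298 K, low modes after Grimme) instead of electronic energy lifts the barrier measured from the separated molecules by 13.0 kcal/mol. The step then has a barrier of 33.8 kcal/mol, in free energy, above the isolated molecules.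

One question remains: must the count begin with the two molecules apart? The substrate and the bromomethane can also be taken as partners held together, and that choice needs its own number. The electronic barrier is 5.1 kcal/mol higher from the two partners' complex than from the isolated molecules. The figure on that footing is a barrier of 25.9 kcal/mol, in electronic energy, above the complex of the two partners. Asked in the other kind of energy as well, the saddle point shows a barrier of 27.3 kcal/mol, in free energy, above the complex of both partners. The potential aims to copy ωB97M-V with def2-TZVPD.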